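I start with what the forecaster could see. It had the two drawn structures, the list of bonds that change, the method and the medium. It had no number from the calculation, no geometry, no energy.

The reactant is `[H]/N=[C:7]1/C[CH:5]1[NH2:9]`. I read it off. A ring of three carbons. C7 carries the imine nitrogen outside the ring. C5 carries H5 and the amino nitrogen N9. C5 and C7 are direct neighbours in the ring.

The product is `[H]/N=[CH:7]/C[C-:5]=[NH2+:9]`. The ring is gone. C5-C7 breaks. C5-H5 breaks. C7-H5 forms. As drawn, C5 now bears a formal negative charge and N9 a formal positive one. So the hydrogen hops between two neighbouring carbons, across the very bond that has to go. The whole step, with labels: `[H]/N=[C:7]1/C[CH:5]1[NH2:9]>>[H]/N=[CH:7]/C[C-:5]=[NH2+:9]`.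

Now the forecast, kept short. The forecaster reasoned that opening the small ring should help. It thought that the hydrogen would have to reach a carbon that was moving away all the while. The forecaster pictured a saddle point where C5 and C7 would be stretched apart with the hydrogen bridging them. It reasoned that the charge-separated product should lie high in energy, so the step would be strongly uphill. The forecaster concluded that the transition state should therefore look like the product. The ring bond was expected to be almost gone there, and the hydrogen was expected to be past the midpoint of its journey to C7. The forecaster judged that the help from ring opening would not pay for making the charge-separated fragment, so it expected a costly climb.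

That is the forecast. Now the calculation, one thing at a time.

I take the geometry first. The reacting atoms C5, H5 and C7 form a ring of three atoms at the saddle point. Where is the hydrogen? The optimised structure has a C7-H5 distance of 1.22 Å at the transition state. On this length, the forecast of 1.35 Å for C7-H5 came out 0.13 Å too long, which counts as a hit. For scale, the finished bond shows a C7-H5 distance of 1.11 Å at the product end of the path. The bond that the hydrogen leaves comes next. It begins with a C5-H5 distance of 1.11 Å at the reactant end of the path and reaches a C5-H5 distance of 1.57 Å at the transition state.

Now the ring bond. I commit to looking at both ends. The computed geometry starts from a C5-C7 distance of 1.48 Å at the reactant end of the path. The saddle point shows a C5-C7 distance of 1.49 Å at the transition state. The forecast of 2.15 Å for C5-C7 came out 0.66 Å too long.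

Lengths are one view. Bond orders are another. A word on definitions: the bond orders are of Wiberg's kind, in the IAO basis and the charges are IAO charges, at B3LYP-D3(BJ)/def2-SVP. I go bond by bond. For the new bond, C7-H5 has made 63% of its change in bond order at the transition state. For the old bond to hydrogen, C5-H5 has made 73% of its change in bond order. For the ring bond, C5-C7 has made 10% of its change in bond order. Between the hydrogen's bonds and the ring bond the sequence is clear: along the path C5-H5 changes before C5-C7, and along the path C5-C7 lags behind C7-H5. N9 takes part too, with a C5-N9 bond order of 1.34 at the transition state. How evenly do the bonds move? The analysis returns a synchronicity of 0.60 at the transition state. Still, along the path the bonds change in one stage. Averaging comes next: the three forming and breaking bonds have made 49% of their change in bond order on average at the transition state. As to where the saddle point sits, the blind forecast that the transition state would be late does not hold: the transition state is central.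

Energies are left. The convention once: what follows is electronic energy at ωB97M-V/def2-TZVP on geometries from B3LYP-D3(BJ)/def2-SVP in the gas phase wherever nothing else is named, with each barrier counted from the minimum at the reactant end of the path. The two minima differ by a reaction energy in electronic energy between the minima at the two ends of the path at ωB97M-V/def2-TZVP//B3LYP-D3(BJ)/def2-SVP in the gas phase that comes to 11.0 kcal/mol. The climb is the final item. The calculation finds a barrier in electronic energy above the minimum at the reactant end of the path at ωB97M-V/def2-TZVP//B3LYP-D3(BJ)/def2-SVP in the gas phase that comes to 68.5 kcal/mol. Against that number, the blind forecast of 48.0 kcal/mol for the barrier in electronic energy above the minimum at the reactant end of the path at ωB97M-V/def2-TZVP//B3LYP-D3(BJ)/def2-SVP in the gas phase came out 20.5 kcal/mol too low.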